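`N#CC[C:1](CC#N)=[O+:9][O-:2].c1coc(C[NH2:5])c1`

Question: in this step, which atoms join, which bonds are made and lost, and where does the step stand among the steps of its class? Two cyanomethyl groups sit on C1 in the reaction as drawn, `N#CC[C:1](CC#N)=[O+:9][O-:2].c1coc(C[NH2:5])c1>>N#CC[C:1](CC#N)([O:9][OH:2])[NH:5]Cc1ccco1`, and a furylmethyl group sits on N5. The step drawn here, read from left to right, is an addition of an N-H bond across a carbonyl oxide.

The left side holds two molecules. One of them, `N#CC[C:1](CC#N)=[O+:9][O-:2]`, has C1 doubly bonded to O9. O9 carries a formal positive charge and is singly bonded to O2, which carries a formal negative charge. C1 bears no hydrogen, and its two cyanomethyl groups are alike: each is a methylene group with a cyano group at its end. The other molecule, `[NH2:5]Cc1ccco1`, is an amine whose N5 bears two hydrogens, H5 among them, and a methylene group. That methylene group is attached to a furan ring of five atoms, at a carbon next to the ring oxygen.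

The right side holds one molecule, `N#CC[C:1](CC#N)([NH:5]Cc1ccco1)[O:9][OH:2]`. The new bonds are C1-N5 and O2-H5, and N5-H5 is lost: H5 passes from N5 to O2. C1-O9 drops to a single bond. O9 and O2 carry no formal charge on this side. C1 now has four neighbours: the two methylene carbons, O9 and N5. N5 bears C1, its methylene group and one hydrogen. O9 links C1 to O2, and O2 ends the chain with the former H5, a hydroperoxy group on C1.

By reaction energy is meant the difference between the separate, relaxed molecules of the two sides; the comparison is of electronic energies in the gas phase; both levels are run on one set of geometries, from B3LYP-D3(BJ)/def2-SVP. At B3LYP-D3(BJ)/def2-SVP this step's reaction energy is -53.8 kcal/mol; at B3LYP-D3(BJ)/def2-TZVP it is -46.1 kcal/mol; that is a shift of +7.7 kcal/mol. Among the 41 steps counted for this class, the shift has its median at +8.1 kcal/mol; +7.1 kcal/mol to +9.2 kcal/mol holds eight of ten; this step is among those counted and lies inside that span. As to a further step of the class, add 8.1 kcal/mol to its reaction energy at B3LYP-D3(BJ)/def2-SVP to estimate the one at B3LYP-D3(BJ)/def2-TZVP, allowing 1.1 kcal/mol, that span's farthest reach from its median; the margin tells how well the one level can stand in for the other in this class, not how accurate either is. On this step: -53.8 kcal/mol plus 8.1 kcal/mol gives -45.7 kcal/mol; the calculation at B3LYP-D3(BJ)/def2-TZVP has -46.1 kcal/mol; the difference, 0.4 kcal/mol, is inside the margin; without the median shift the two values lie 7.7 kcal/mol apart. For steps of this kind the more reliable ωB97M-V/def2-TZVP puts the reaction energy about 8 kcal/mol lower than B3LYP-D3(BJ)/def2-TZVP does, which would make it about -54 kcal/mol for this step.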